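As drawn in `C=[CH2:9].C[N:7](O)[C:6](=O)O>>C=[CH:9][N:7](C)O.O=[CH:6]O`, C6 bears a carbonyl oxygen and a hydroxyl group, N7 bears a methyl group and a hydroxyl group, and C9 bears a methylene end through its double bond and a second hydrogen beside H9. Sorted by what happens to the bonds, this step stands with steps that start from two molecules, from a public data set, recomputed alike, in which likewise a carbon-hydrogen bond forms, a carbon-nitrogen bond forms, a carbon-hydrogen bond breaks and a carbon-nitrogen bond breaks. The class takes in which changing bonds share an atom and leaves out all else in a structure; in size the members go up to 9 non-hydrogen atoms. The molecule `C=[CH2:9]` is ethene, and H9 is one of the two hydrogens on C9. The molecule `C[N:7](O)[C:6](=O)O` is a carbamic acid, in which a single bond joins the nitrogen N7 to the acid carbon C6. Four bonds change in this step: C9-H9 breaks, N7-C6 breaks, C6-H9 forms and N7-C9 forms. At the saddle point the reacting atoms C9, H9, C6 and N7 form a ring of four atoms. The new molecules are `C=[CH:9][N:7](C)O`, in which C9 bears N7 in place of H9 and the nitrogen now carries a vinyl group, and formic acid, `O=[CH:6]O`, in which C6 bears the former H9 in place of N7. On geometries from B3LYP-D3(BJ)/def2-SVP throughout: electronic energies in the gas phase, with barriers from the separated molecules. The barrier of this step: 81.5 kcal/mol at M06-2X/def2-TZVP; 82.5 kcal/mol at ωB97M-V/def2-TZVP; the move, +1.0 kcal/mol. That move has a median of +1.0 kcal/mol in its class (60 steps computed alike) and runs from -0.5 kcal/mol to +1.5 kcal/mol in eight of ten: this step lies inside that span. A median move of +1.0 kcal/mol is less than the scatter around it: the allowance counts for more than the median; take the barrier at M06-2X/def2-TZVP of a next step computed alike and add the median of its class; the barrier at ωB97M-V/def2-TZVP should lie within 1.5 kcal/mol of that: the sum lay that near in eight of ten or more of the steps counted. If nothing is added, this step's barrier at M06-2X/def2-TZVP is 1.0 kcal/mol off the one at ωB97M-V/def2-TZVP; adding the median gives 82.5 kcal/mol and leaves 0.0 kcal/mol: within the allowance. This step is itself among the 60 steps counted.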